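`CCC[C:5](/[CH:3]=[CH:2]\[CH3:9])=[O:1]`

On the carbonyl carbon C5 of `CCC[C:5](/[CH:3]=[CH:2]\[CH3:9])=[O:1]` sit a propyl group and the oxygen O1, and next to C5 stands the alkene carbon C3. C3 is double-bonded to C2, and C2 carries the methyl carbon C9 with H9 on it. The whole change is `CCC[C:5](/[CH:3]=[CH:2]\[CH3:9])=[O:1]>>CCC/[C:5](=[CH:3]/[CH:2]=[CH2:9])[OH:1]`. As drawn, from left to right, this step is a [1,5] sigmatropic shift of hydrogen from a methyl group, cis to the carbonyl group, to the oxygen of an enone or enal, giving a dienol. The drawing asks for one new bond, H9-O1, and H9-C9 breaks. Along the chain, C5-O1 drops to a single bond and C3-C5 rises to a double bond. In the same step C2-C3 drops to a single bond and C9-C2 rises to a double bond.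

From these structures the forecaster expected the hydrogen to be partly bonded to a carbon and an oxygen at once, and it reasoned that this would cost energy. The forecaster expected a further cost from bending the chain into a cyclic geometry. The forecaster thought that oxygen as the acceptor would lower the barrier somewhat. It mistook the methyl carbon-hydrogen bond, which is allylic, for an unactivated one, and so reasoned that this bond would work against that gain. For the product, the forecaster reasoned that an enol hydroxyl on a carbon-carbon double bond would be less stable than the carbonyl form. It thought that conjugation of the new diene and the propyl group on C5 would cushion this somewhat. The forecaster expected the exchange of the carbon-oxygen double bond for a carbon-carbon double bond to leave the product uphill all the same.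

How high is the saddle point? Here the level is ωB97M-V/def2-TZVP//B3LYP-D3(BJ)/def2-SVP in the gas phase, energies are told in electronic energy and a barrier is measured from the reactant at its lowest located minimum, save where something else is named. The calculation gives a 31.8 kcal/mol barrier in electronic energy above the reactant at its lowest located minimum at ωB97M-V/def2-TZVP//B3LYP-D3(BJ)/def2-SVP in the gas phase. The blind forecast of 37.0 kcal/mol for the barrier in electronic energy above the reactant at its lowest located minimum at ωB97M-V/def2-TZVP//B3LYP-D3(BJ)/def2-SVP in the gas phase turned out 5.2 kcal/mol too high.

The minimum at the reactant end of the path is a starting point of its own, with a 31.0 kcal/mol barrier in electronic energy above the minimum at the reactant end of the path at ωB97M-V/def2-TZVP//B3LYP-D3(BJ)/def2-SVP in the gas phase.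

Next the geometries stay fixed while the level changes. Their own level yields a 29.1 kcal/mol barrier in electronic energy above the reactant at its lowest located minimum at B3LYP-D3(BJ)/def2-SVP in the gas phase. Going from B3LYP-D3(BJ)/def2-SVP to B3LYP/6-31G(d)//B3LYP-D3(BJ)/def2-SVP, in electronic energy in the gas phase, raises the barrier, counted from the reactant at its lowest located minimum, by 4.4 kcal/mol. Going from B3LYP-D3(BJ)/def2-SVP to ωB97X-D/def2-TZVP//B3LYP-D3(BJ)/def2-SVP, in electronic energy in the gas phase, raises the barrier, counted from the reactant at its lowest located minimum, by 2.9 kcal/mol.

A surrounding continuum is the last thing varied. At B3LYP-D3(BJ)/def2-SVP, in electronic energy, a conductor-like polarizable continuum model of acetonitrile in place of the gas phase moves the barrier, counted from the reactant at its lowest located minimum, by 1.0 kcal/mol: the two values count as about the same; at B3LYP-D3(BJ)/def2-SVP, in electronic energy, the SMD (solvation model based on density) continuum model of acetonitrile in place of the gas phase moves the barrier, counted from the reactant at its lowest located minimum, by 0.7 kcal/mol: the two values count as about the same. At B3LYP-D3(BJ)/def2-SVP, in electronic energy, a conductor-like polarizable continuum model of toluene in place of the gas phase moves the barrier, counted from the reactant at its lowest located minimum, by 0.5 kcal/mol: the two values count as about the same; at B3LYP-D3(BJ)/def2-SVP, in electronic energy, the SMD (solvation model based on density) continuum model of toluene in place of the gas phase moves the barrier, counted from the reactant at its lowest located minimum, by 0.4 kcal/mol: the two values count as about the same.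

That leaves the place where the step leads, the dienol `C=C/C=C(\O)CCC`. The path closes with a 10.6 kcal/mol reaction energy in electronic energy between the minima at the two ends of the path at ωB97M-V/def2-TZVP//B3LYP-D3(BJ)/def2-SVP in the gas phase. It also has a 10.8 kcal/mol reaction energy in electronic energy between the minima at the two ends of the path at B3LYP-D3(BJ)/def2-SVP in the gas phase. The step has a 9.9 kcal/mol reaction energy in electronic energy between the reactant and the product, each at its lowest located minimum at ωB97M-V/def2-TZVP//B3LYP-D3(BJ)/def2-SVP in the gas phase. The blind forecast of 12.0 kcal/mol for the reaction energy in electronic energy between the reactant and the product, each at its lowest located minimum at ωB97M-V/def2-TZVP//B3LYP-D3(BJ)/def2-SVP in the gas phase turned out 2.1 kcal/mol too high.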